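How high is the barrier of the step `c1c(c2C[C@@H]([C@@H](N)c2[c:9](c1C)[O-:4])c1ccccc1)C.c1cc([CH2:6][Br:3])ccc1F>>c12c(cc([c:9]([O:4][CH2:6]c3ccc(F)cc3)c2[C@@H]([C@@H](c2ccccc2)C1)N)C)C.[Br-:3]`, and how long are O4-C6 and C6-Br3 at its transition state?

The forecaster could see the structures and which bonds change, but it could see no computed number. In the drawing, O4 carries the negative charge and sits on the ring carbon C9. C6 is the methylene carbon of the fluorobenzyl bromide and bears Br3. O4-C6 forms and C6-Br3 breaks. As drawn, the step is a displacement of halide from an alkyl halide by an aryloxide.

The forecaster reasoned that the charge on O4 was spread into the ring and stabilised by the neighbouring amino group. The forecaster judged the nucleophile to be moderate on account of this. The forecaster assumed that part of this stabilisation would weaken with charge moving toward bromine. C6 should be open to attack as a primary carbon. The benzylic position should help the transition state through overlap with the aryl ring, and bromide should be an excellent leaving group. The para fluorine should matter little. The forecaster inferred its barrier from these factors.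

For the lengths, the forecaster expected a strongly exothermic step because bromide was a much weaker base than the aryloxide. That should favour a somewhat early but fairly loose transition state. The forecaster pictured C6-Br3 as clearly stretched, and it pictured O4-C6 as long, well above its final length.

Both energies and geometries were produced by the neural network potential OrbMol v2. Throughout, values are gas-phase electronic energy, counted from the two partners' complex, where nothing else is named.

The step faces a barrier of 12.3 kcal/mol, and the blind forecast of 12.0 kcal/mol for the barrier lay 0.3 kcal/mol too low. The barrier belongs to a single initial conformer.

For the electronic picture of the saddle point, bond orders (Wiberg) and charges are from GFN2-xTB. The substrate has given up charge at the saddle point, and the fluorobenzyl bromide has taken up charge at the transition state. The bonds around O4 and C6 carry an O4-C6 bond order of 0.27 at the saddle, a C6-Br3 bond order of 0.48 and a C9-O4 bond order of 1.28.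

Now the lengths. The bond between oxygen and the methylene carbon measures an O4-C6 distance of 1.45 Å in the path's last minimum. The same pair of atoms shows O4-C6 measuring 2.12 Å at the saddle; the forecast of 2.04 Å for O4-C6 proved 0.08 Å too short.

The bond to bromine measures a C6-Br3 distance of 1.98 Å at the reactant end of the path. The stretched bond shows C6-Br3 at 2.43 Å at the saddle; the forecast of 2.37 Å for C6-Br3 was 0.06 Å too short. The potential approximates ωB97M-V in def2-TZVPD.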